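`C[C@H:7]1[CH:9]=[C:5](C2CCCC2)[CH2:2][S:1]1(=O)=O>>C/[CH:7]=[CH:9]/[C:5](C1CCCC1)=[CH2:2].O=[S:1]=O`

`CC(=O)OC[C:5]1=[CH:9][C@H:7](C)[S:1](=O)(=O)[CH2:2]1>>CC(=O)OC[C:5](/[CH:9]=[CH:7]/C)=[CH2:2].O=[S:1]=O`

The two reactions shown share their class: either one, taken from left to right as drawn, is a cheletropic loss of sulfur dioxide from a 3-sulfolene to a diene.

The cyclopentyl member and the acetoxymethyl member each have a single molecule on the left-hand side: a five-membered ring of one sulfur atom and four carbon atoms. Around the ring, S1 is bonded to C2, C2 to C5, C5 to C9, C9 to C7 and C7 to S1; S1 carries two oxygen atoms, C7 a methyl group, and C9-C5 is the double bond of the ring. The right-hand side holds two molecules: sulfur dioxide, which is S1 with its two oxygen atoms, and an open-chain diene with the carbon chain C2, C5, C9, C7. The bonds C7-S1 and C2-S1 break, and the ring is gone. C7-C9 rises to a double bond, C5-C2 rises to a double bond, and C9-C5 drops to a single bond. The one group changed from one member to the other stands on C5, an atom whose bonds change, on each side: a cyclopentyl ring in the cyclopentyl member, and in the acetoxymethyl member an acetoxymethyl group, bonded to C5 through its methylene carbon. On the right-hand side C5 is an inner carbon of the diene, bonded to C9 and C2.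

Only the medium changes; the reaction energies stay electronic and at B3LYP-D3(BJ)/def2-SVP; either member's reaction energy is a difference between the separate, relaxed molecules of the two sides: right-hand side less left-hand side; two reaction energies within 1.0 kcal/mol of each other are too close to call; otherwise the more negative one is named as the lower; structures are not part of the comparison: reactants and products are the gas-phase ones in both media. In the gas phase the reaction energy of the cyclopentyl member is 10.8 kcal/mol and that of the acetoxymethyl member 8.8 kcal/mol; the difference comes to 2.0 kcal/mol, and the lower value belongs to the acetoxymethyl member. For the reaction energy in a conductor-like polarizable continuum model of toluene the calculation returns 12.7 kcal/mol for the cyclopentyl member and 10.6 kcal/mol for the acetoxymethyl member: the acetoxymethyl member is lower in reaction energy by 2.1 kcal/mol. Subtracting the cyclopentyl member's reaction energy from the acetoxymethyl member's gives the energy of a formal exchange: the acetoxymethyl member's reaction forwards, the cyclopentyl member's backwards. Between the gas phase and the conductor-like model of toluene the shifts in reaction energy are +1.9 kcal/mol for the cyclopentyl member, +1.8 kcal/mol for the acetoxymethyl member; that takes the difference from -2.0 kcal/mol to -2.1 kcal/mol: a change of 0.1 kcal/mol. From 285 reactions of this class 365 pairs were formed and counted: a pair's difference changes by a median of 0.2 kcal/mol, against 1.7 kcal/mol for a reaction energy alone, both as sizes; in eight pairs out of ten the change is 0.5 kcal/mol or less; for the 269 pairs that can be ranked in the gas phase, the ranking in the conductor-like model of toluene is the same in 262, reversed in none and too close to call in 7; that count includes this pair. On a further pair from this class, no correction is applied: the difference in the gas phase is taken over in the conductor-like model of toluene, and eight times out of ten that misses by 0.5 kcal/mol or less; the lower member stays the lower in 262 of 269 pairs that can be ranked; single reaction energies are shifted at least twice as much, 1.7 kcal/mol against 0.2 kcal/mol in the median; the accuracy of the continuum model is not what these counts test. In this pair the difference changes by 0.1 kcal/mol, within the rule's 0.5 kcal/mol; in the gas phase as in the conductor-like model of toluene, the lower reaction energy belongs to the acetoxymethyl member.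

How often such an estimate holds was counted on some computed cases of the class; for further cases it may hold less often.

The gas-phase reaction energies are better taken from ωB97M-V/def2-TZVP, which on the same geometries gives +19.6 kcal/mol for the cyclopentyl member and +17.7 kcal/mol for the acetoxymethyl member.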